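On seeing `O[CH3:2].N/[N:4]=[CH:9]/N>>N[NH:4][C@H:9](N)[CH2:2]O` the forecaster thought of a carbon-hydrogen bond adding across a carbon-nitrogen double bond. Let us take the structures slowly, as anyone at this board would. Partner A is `[CH3:2]O`, which bears C2 and H2, and partner B is `N/[CH:9]=[N:4]/N`, which bears N4 and C9. Partner A carries H2 on C2, and C2 also bears the hydroxyl group. In partner B, C9 is joined to N4 by a double bond, and each of these two atoms bears an amino group. Now we read across to the product, `N[NH:4][C@H:9](N)[CH2:2]O`. C2-C9 forms, H2-N4 forms, C2-H2 breaks, and C9-N4 drops to a single bond. In that product C9 holds C2, N4 and its amino group, and N4 holds the former H2.

What would somebody make of this with only the drawing to go on? The forecaster reasoned that H2 stood on a carbon with no classical activation. It thought the hydroxyl oxygen would lend only weak help to the departing hydrogen. The forecaster argued that amino substitution would make C9 a poor electrophile toward C2. N4 was expected to be a decent hydrogen acceptor. The forecaster concluded that the difficulty of breaking an ordinary carbon-hydrogen bond in a concerted fashion would govern the barrier. It expected H2 to sit between C2 and N4 at the transition state. The new C2-C9 bond was expected to be only partly formed there. The forecaster reasoned that the barrier and a moderate release of energy would place the transition state centrally on the path.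

Now we turn to the calculation and begin with geometry. The reacting atoms form a ring of four atoms at the transition state. We start with the bond that has to go, which enters with C2-H2 measuring 1.11 Å at the reactant end of the path. The optimised saddle structure has C2-H2 measuring 1.55 Å at the transition state. For the bond that receives the hydrogen, we write H2-N4 measuring 1.02 Å at the product end of the path, and beside it H2-N4 measuring 1.30 Å at the transition state. The forecast of 1.35 Å for H2-N4 is 0.05 Å longer than the calculated value and counts as a hit. The new carbon-carbon bond comes next on the board, with C2-C9 measuring 1.54 Å at the product end of the path, and then C2-C9 measuring 2.18 Å at the transition state. The forecast of 2.15 Å for C2-C9 is 0.03 Å shorter than the calculated value and counts as a hit.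

Lengths are one measure, and we want a second. Before we talk about changes in bonding we fix the convention: by bond order is meant the Wiberg bond order in the IAO basis, by charge the IAO charge, at B3LYP-D3(BJ)/def2-SVP. Take the two new bonds, where the bond order of C2-C9 at the transition state, 0.31, is smaller than that of H2-N4, 0.37. The bond that breaks has a C2-H2 bond order of 0.25 at the transition state, and the double bond of partner B has a C9-N4 bond order of 1.09. How far has each bond come on its way? C2-C9 stands at 32% of its change in bond order, H2-N4 stands at 41% of its change in bond order, and C2-H2 stands at 74% of its change in bond order. Comparing these, C2-H2 is further along than C2-C9 at the transition state, and at the transition state, H2-N4 is less advanced than C2-H2. On average the three forming and breaking bonds stand at 49% of their change in bond order at the transition state, and the calculation reports a synchronicity of 0.74 at the transition state. The path has a single stage. As for the position on that path, the blind forecast that the transition state would be central holds: the saddle point is central.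

We take the charges next, atom by atom, each at both points. For the hydrogen in transit we write H2 with a charge of 0.10 e at the reactant end of the path, and beside it H2 with a charge of 0.30 e at the transition state. The carbon it leaves has C2 with a charge of -0.16 e at the reactant end of the path, and then C2 with a charge of -0.29 e at the transition state. On partner B we find N4 with a charge of -0.32 e at the reactant end of the path, and then N4 with a charge of -0.46 e at the transition state. Its neighbour has C9 with a charge of 0.13 e at the reactant end of the path, and then C9 with a charge of 0.19 e at the transition state.

Now the frontier orbitals of the two partners. Partner A brings the HOMO of partner A at -7.3 eV at B3LYP-D3(BJ)/def2-SVP and the LUMO of partner A at 1.4 eV at B3LYP-D3(BJ)/def2-SVP. Partner B brings the HOMO of partner B at -5.2 eV at B3LYP-D3(BJ)/def2-SVP and the LUMO of partner B at 0.9 eV at B3LYP-D3(BJ)/def2-SVP. Across the pair, the gap from the HOMO of partner A to the LUMO of partner B at B3LYP-D3(BJ)/def2-SVP, 8.2 eV, is larger than the gap from the HOMO of partner B to the LUMO of partner A at B3LYP-D3(BJ)/def2-SVP, 6.6 eV.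

Energies come next, and we put their convention on the board: unless something else is named, an energy here is an electronic energy at ωB97M-V/def2-TZVP on geometries from B3LYP-D3(BJ)/def2-SVP in the gas phase, and a barrier is counted from the separated molecules. What does it cost to bring the partners into shape? The electronic distortion energy of partner A at B3LYP-D3(BJ)/def2-SVP in the gas phase, 44.0 kcal/mol, is larger than that of partner B, 15.0 kcal/mol. The whole account of the climb runs like this: the 44.0 kcal/mol of electronic energy to distort partner A, the 15.0 kcal/mol of electronic energy to distort partner B and the electronic interaction energy of 20.7 kcal/mol between them add up to the barrier of 79.7 kcal/mol in electronic energy above the separated molecules at B3LYP-D3(BJ)/def2-SVP in the gas phase. How high is the barrier, then? The calculated answer is an 83.7 kcal/mol barrier in electronic energy above the separated molecules at ωB97M-V/def2-TZVP//B3LYP-D3(BJ)/def2-SVP in the gas phase. The blind forecast of 46.0 kcal/mol for the barrier in electronic energy above the separated molecules at ωB97M-V/def2-TZVP//B3LYP-D3(BJ)/def2-SVP in the gas phase lies 37.7 kcal/mol under the calculated value.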